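Here is the drawing: `c12n(C[CH:6]=[CH2:9])c(nc1ccc(Nc1nc(N3CCCC3)nc3c1cccc3)c2)C.c1cc(ccc1[C:1]#[N+:2][O-:7])F>>c1(ccc(F)cc1)[C:1]1=[N:2][O:7][C@H:6]([CH2:9]1)Cn1c(C)nc2ccc(cc12)Nc1c2c(nc(N3CCCC3)n1)cccc2`. The reacting part of the substrate `N(c1ccc2nc(n(c2c1)C[CH:6]=[CH2:9])C)c1c2ccccc2nc(n1)N1CCCC1` is its allyl group, which hangs on a ring nitrogen. In that group C6 bears the methylene, and C9 is the terminal carbon of the alkene. The fluorophenyl nitrile oxide `c1c([C:1]#[N+:2][O-:7])ccc(c1)F` brings the chain C1, N2, O7, and the fluorinated ring sits on C1. Comparing the two sides of the drawing, C9-C1 forms, C6-O7 forms, C1-N2 drops from a triple to a double bond, and C9-C6 becomes a single bond. The product carries a new five-membered ring, and the rest of the substrate looks the same on both sides.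

The drawing shows a cycloaddition of a nitrile oxide to a terminal alkene.

The forecaster was shown the drawings, the bonds that change, the method and the questions, but no number. The forecaster reasoned that the alkene carried only a methylene linked to the benzimidazole nitrogen and offered little conjugation. The forecaster judged that the para fluorine would have only a small electronic effect on the dipole. It expected a barrier close to that of ordinary benzonitrile oxide with a simple terminal alkene. The forecaster reasoned that this large flat polar substrate could hold the nitrile oxide in close contact. It expected some of that binding to be given up at the compact transition state. That loss should put the barrier somewhat above the value for small partners. The forecaster reasoned that the transition state should be early, with both forming bonds long. It expected C6-O7 to be distinctly longer than C9-C1 because the oxygen end would be behind.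

Now for the calculation. For the energies, the measure is gas-phase electronic energy, from the partners' complex. Energies and geometries were taken from OrbMol v2, a neural network potential. The potential aims to copy ωB97M-V with def2-TZVPD. A small network taught on similar steps at the potential's target DFT level corrected both geometries and energies.

The addition faces a 16.1 kcal/mol barrier. The blind forecast of 16.0 kcal/mol for the barrier ended up 0.1 kcal/mol too low. For the step as a whole, the computation yields a reaction energy that comes to -46.1 kcal/mol, between the path's two minima. The barrier counts from one conformer and arrangement of the partners, and a lower one is not ruled out.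

Next, a look at the bonds themselves. Bond orders (Wiberg) and charges are those of GFN2-xTB. The two forming bonds show a C9-C1 bond order of 0.26 at the saddle and a C6-O7 bond order of 0.19. Inside the partners, the computed structure has a C9-C6 bond order of 1.70, a C1-N2 bond order of 2.07 and an N2-O7 bond order of 1.38. Between the partners, the substrate has given up electron density at the transition state, and the fluorophenyl nitrile oxide has taken up electron density at the saddle point.

That leaves the distances, and the finished ring gives the yardstick. The product has C9-C1 of length 1.51 Å at the product end of the path and C6-O7 measuring 1.44 Å at the path's product end. The saddle point has C9-C1 at 2.18 Å. The guess of 2.21 Å for C9-C1 lay 0.03 Å too long. On the oxygen side, the same structure has C6-O7 measuring 2.27 Å in the transition structure. The guess of 2.40 Å for C6-O7 ended up 0.13 Å too long.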